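Study notes on one step: `CC/[CH:1]=[CH:3]/[CH:5]=[CH2:7].COC(=O)C[CH:6]=[O:2]>>CC[C@H:1]1[CH:3]=[CH:5][CH2:7][O:2][C@@H:6]1CC(=O)OC`. C1 carries the ethyl group, and C7 is the bare methylene end of the diene. C6 is the aldehyde carbon, with the chain to the ester group on it, and O2 is its oxygen. The step drawn here, read from left to right, is a hetero-Diels-Alder reaction of a diene with a heterodienophile. Reading the drawing: C1-C6 and C7-O2 form, which closes a ring of six atoms. C3-C5 rises to a double bond, while C1-C3, C5-C7 and C6-O2 each drop to a single bond.

The forecaster judged the alkyl-substituted diene a moderately electron-rich partner and the aldehyde carbonyl the electron-poor one. The forecaster reasoned that the ester group would help only mildly, since it saw no conjugation with the carbonyl. The forecaster argued that the strong carbon-oxygen pi bond would make the carbonyl a sluggish partner. For the reaction energy it reasoned that the new sigma bonds would outweigh the pi bonds lost. It expected the strength of the carbonyl pi bond and the lost diene conjugation to make the exchange less favourable than an all-carbon cycloaddition. It expected an exothermic reaction all the same.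

Now the energies. What follows is electronic energy at ωB97M-V/def2-TZVP on geometries from B3LYP-D3(BJ)/def2-SVP in the gas phase, with each barrier counted from the separated molecules, wherever nothing else is named. The saddle point stands at a 24.9 kcal/mol barrier in electronic energy above the separated molecules at ωB97M-V/def2-TZVP//B3LYP-D3(BJ)/def2-SVP in the gas phase. The blind forecast of 29.0 kcal/mol for the barrier in electronic energy above the separated molecules at ωB97M-V/def2-TZVP//B3LYP-D3(BJ)/def2-SVP in the gas phase lies 4.1 kcal/mol over the calculated value.

Next, the kind of energy. Zero-point energy is the energy of vibration that every molecule keeps even in its lowest state. Adding it gives a 27.4 kcal/mol barrier in electronic energy with zero-point energy above the separated molecules at ωB97M-V/def2-TZVP//B3LYP-D3(BJ)/def2-SVP in the gas phase. Enthalpy gives a 26.3 kcal/mol barrier in enthalpy above the separated molecules at ωB97M-V/def2-TZVP//B3LYP-D3(BJ)/def2-SVP in the gas phase. Free energy comes next, with a 41.5 kcal/mol barrier in free energy (harmonic, 1 atm) above the separated molecules at ωB97M-V/def2-TZVP//B3LYP-D3(BJ)/def2-SVP in the gas phase. Treating the low modes gives a 42.1 kcal/mol barrier in free energy (low modes after Grimme, 1 atm) above the separated molecules at ωB97M-V/def2-TZVP//B3LYP-D3(BJ)/def2-SVP in the gas phase. Changing the standard state gives a 39.6 kcal/mol barrier in free energy (harmonic, 1 M) above the separated molecules at ωB97M-V/def2-TZVP//B3LYP-D3(BJ)/def2-SVP in the gas phase. With both changes in place, the calculation has a 40.2 kcal/mol barrier in free energy (low modes after Grimme, 1 M) above the separated molecules at ωB97M-V/def2-TZVP//B3LYP-D3(BJ)/def2-SVP in the gas phase.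

All of these start from the separated molecules, so the starting point is the next thing to check. The two partners also form a complex, and that is a zero of its own. From there the saddle point stands at a 25.9 kcal/mol barrier in electronic energy above the complex of the two partners at ωB97M-V/def2-TZVP//B3LYP-D3(BJ)/def2-SVP in the gas phase. The same zero yields a 31.3 kcal/mol barrier in free energy (harmonic, 1 atm) above the complex of the two partners at ωB97M-V/def2-TZVP//B3LYP-D3(BJ)/def2-SVP in the gas phase. With the low modes treated and the standard state changed, it yields a 30.1 kcal/mol barrier in free energy (low modes after Grimme, 1 M) above the complex of the two partners at ωB97M-V/def2-TZVP//B3LYP-D3(BJ)/def2-SVP in the gas phase. Counted from the complex of the two partners the barrier in electronic energy at B3LYP-D3(BJ)/def2-SVP in the gas phase is 3.7 kcal/mol higher than counted from the separated molecules. The depth of the complex is no sharp number here: in a double-zeta basis close partners borrow each other's basis functions, and that lowers both the complex and the transition state by a few kcal/mol against the separated molecules.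

Last, where the step leads. The path has a -20.9 kcal/mol reaction energy in electronic energy between the minima at the two ends of the path at ωB97M-V/def2-TZVP//B3LYP-D3(BJ)/def2-SVP in the gas phase. The geometry method gives a -18.0 kcal/mol reaction energy in electronic energy between the minima at the two ends of the path at B3LYP-D3(BJ)/def2-SVP in the gas phase. The separated species have a -27.0 kcal/mol reaction energy in electronic energy between the separate, relaxed molecules of the two sides at ωB97M-V/def2-TZVP//B3LYP-D3(BJ)/def2-SVP in the gas phase. The blind forecast of -21.0 kcal/mol for the reaction energy in electronic energy between the separate, relaxed molecules of the two sides at ωB97M-V/def2-TZVP//B3LYP-D3(BJ)/def2-SVP in the gas phase lies 6.0 kcal/mol over the calculated value.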